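`CC[C:3]([S:5][CH2:8][CH:1]=[CH2:4])=[CH2:7]>>CC[C:3](=[S:5])[CH2:7][CH2:4][CH:1]=[CH2:8]`

`CC(C)(C)[C:3]([S:5][CH2:8][CH:1]=[CH2:4])=[CH2:7]>>CC(C)(C)[C:3](=[S:5])[CH2:7][CH2:4][CH:1]=[CH2:8]`

The two reactions shown share their class: either one, taken from left to right as drawn, is a Claisen-type [3,3]-sigmatropic rearrangement of an allyl vinyl or allyl aryl ether, sulfide or amine.

One group is changed between the two structures: the ethyl member has an ethyl group on C3, and the tert-butyl member has a tert-butyl group there. On the left-hand side, both members are sulfides. S5 is bonded to C3, which has a double bond to the methylene end C7, and S5 is also bonded to C8, the methylene of an allyl chain that runs on through C1 to C4. On the right-hand side, both members are open-chain thioketones with a carbon-carbon double bond at the far end of the chain.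

The right-hand side has the new bond C7-C4, and S5-C8 is lost. C3-S5 rises to a double bond, and C8-C1 rises to a double bond. C7-C3 drops to a single bond, and C1-C4 drops to a single bond.

On each side of both reactions, the changed group stands directly on C3, an atom whose bonds change. C7, an end of the new bond, is next to C3. S5, an end of the lost bond, is next to C3 as well.

Two reaction energies within 1.0 kcal/mol of each other are too close to call; otherwise the more negative one is named as the lower; reactants and products keep the structures optimised at B3LYP-D3(BJ)/def2-SVP, where their harmonic frequencies are computed as well; what is compared throughout is the reaction energy at B3LYP-D3(BJ)/def2-SVP in the gas phase; either member's reaction energy is a difference between the reactant and the product, each at its lowest located minimum: right-hand side less left-hand side; each free energy is that of ideal gases at 1 atm and 298.15 K.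

The ethyl member has a reaction energy of -6.0 kcal/mol in electronic energy, the tert-butyl member one of -6.1 kcal/mol: a difference of 0.1 kcal/mol, too close to call.

In free energy, -5.9 kcal/mol is computed as the reaction energy of the ethyl member, -4.7 kcal/mol as that of the tert-butyl member: a difference of 1.2 kcal/mol, and the ethyl member lies lower.

On paper, the tert-butyl member's reaction forwards and the ethyl member's backwards add up to an exchange, whose energy is the tert-butyl member's reaction energy less the ethyl member's.

From electronic energy to free energy, +0.1 kcal/mol is the shift of the ethyl member's reaction energy and +1.4 kcal/mol that of the tert-butyl member's; that takes the difference from -0.1 kcal/mol to +1.2 kcal/mol: a change of 1.3 kcal/mol.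

For this class the count runs over 1,477 pairs, which draw on 1,515 reactions: this change of the kind of energy shifts a reaction energy by 0.7 kcal/mol and the difference within a pair by 0.6 kcal/mol, median sizes; in eight pairs out of ten the difference changes by at most 1.2 kcal/mol; of 1,083 pairs with a lower member in electronic energy, that member is still the lower in free energy in 939, the other one in none, and the call is too close in 144; this pair was itself counted.

If a further pair from the class is to be judged, the difference in electronic energy is kept as the estimate in free energy, with 1.2 kcal/mol either way covering eight cases out of ten; the ranking is kept in 939 of 1,083 ranked pairs; for a single reaction energy the median shift is 0.7 kcal/mol, above the difference's 0.6 kcal/mol yet under two times that; agreement between the two settings is counted; the accuracy of the harmonic treatment is a separate matter.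

The rule, applied to this pair, misses by 1.3 kcal/mol, outside the 1.2 kcal/mol allowed; the call is too close in electronic energy; in free energy the lower reaction energy belongs to the ethyl member.

How often such an estimate holds was counted on some computed cases of the class; for further cases it may hold less often.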